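`COC(=O)c1ccc([C@H:4]2[CH:2]=[CH:1][O:9]2)cc1>>COC(=O)c1ccc(/[CH:4]=[CH:2]/[CH:1]=[O:9])cc1`

`C[Si](C)(C)[C@H:4]1[CH:2]=[CH:1][O:9]1>>C[Si](C)(C)/[CH:4]=[CH:2]/[CH:1]=[O:9]`

The two reactions drawn here belong to one class: read from left to right, each is a four-electron ring opening of a 2H-oxete.

What stays the same in the 4-(methoxycarbonyl)phenyl member and the trimethylsilyl member is the four-membered ring, an oxete made of one oxygen and three carbons. Going round the ring you meet O9, C1, C2 and C4, with C4 bonded back to O9. C1 and C2 carry the ring's double bond and one hydrogen each, while C4 is the saturated ring carbon. The bond that breaks is O9-C4, and no pair of atoms becomes bonded that was apart in the reactant. The remaining ring bonds stay in place with their orders reshuffled: O9-C1 rises to a double bond, C2-C4 rises to a double bond, and C1-C2 drops to a single bond. The one group that is changed sits directly on C4, an atom at one end of the breaking bond. In the 4-(methoxycarbonyl)phenyl member it is a benzene ring with a methyl ester at the para position. In the trimethylsilyl member it is a silicon bearing three methyl groups. Each product is an open-chain unsaturated aldehyde, with the aldehyde at C1 and the group still on C4: a cinnamaldehyde with the ester on its ring from the 4-(methoxycarbonyl)phenyl member, a silyl propenal from the trimethylsilyl member.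

The geometries come from B3LYP-D3(BJ)/def2-SVP for both levels; a barrier means, for both members, the height above the reactant at its lowest located minimum; the numbers compared are electronic energies in the gas phase; at 1.0 kcal/mol or less a gap counts as too close to call. At B3LYP/def2-SVP the barrier is 17.4 kcal/mol for the 4-(methoxycarbonyl)phenyl member and 25.5 kcal/mol for the trimethylsilyl member; the 4-(methoxycarbonyl)phenyl member's is the lower by 8.1 kcal/mol. The 4-(methoxycarbonyl)phenyl member comes to a barrier of 17.4 kcal/mol at B3LYP-D3(BJ)/def2-SVP, the trimethylsilyl member to one of 25.4 kcal/mol; the 4-(methoxycarbonyl)phenyl member's is the lower by 8.0 kcal/mol. Going from B3LYP/def2-SVP to B3LYP-D3(BJ)/def2-SVP, the barrier of the 4-(methoxycarbonyl)phenyl member moves by 0.0 kcal/mol, that of the trimethylsilyl member by -0.1 kcal/mol: the gap (the trimethylsilyl member's barrier less the 4-(methoxycarbonyl)phenyl member's) goes from +8.1 kcal/mol to +8.0 kcal/mol and so moves by 0.1 kcal/mol. With 367 pairs of 263 reactions of this class counted, by size, the median move is 0.5 kcal/mol for a barrier and 0.2 kcal/mol for a gap, and eight gaps of ten move by 0.4 kcal/mol or less; where the gap is called at B3LYP/def2-SVP, in 293 pairs, the order holds at B3LYP-D3(BJ)/def2-SVP in 289, turns in none and is too close to call in 4; the class's count takes in this pair too. Turning to a further pair of the class, the gap at B3LYP-D3(BJ)/def2-SVP is usually found within 0.4 kcal/mol of the gap at B3LYP/def2-SVP; a barrier by itself moves by 0.5 kcal/mol in the median, at least twice as far as a gap (0.2 kcal/mol); these numbers are on the change of level alone, not on how true either level is. For this pair the gap's move is 0.1 kcal/mol: within the 0.4 kcal/mol that covers eight cases of ten; and the order stands: the lower barrier is the 4-(methoxycarbonyl)phenyl member's at B3LYP/def2-SVP and at B3LYP-D3(BJ)/def2-SVP.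

How often such an estimate holds was counted on some computed cases of the class; for further cases it may hold less often.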